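Begin with the groups that sit next to the metal, in the step before you: `[Rh+2:6]<-1<-2<-3<-4(<-[cH]5[cH]1[cH]2[cH]4[cH-]35)([O:3]C(C)=[O:5])<-[n:4]1c(cc(-c2c(cccc2)O)cc1-c1occ[cH:1]1)-c1ccccc1>>[Rh+2:6]1<-2<-3<-4<-5(<-[O:3]=C(C)[OH:5])(<-[cH]6[cH]2[cH]3[cH]5[cH-]46)<-[n:4]2c(-c3ccccc3)cc(-c3ccccc3O)cc2-c2occ[c:1]12`. At the start Rh6 carries cyclopentadienyl and acetate. The pyridine nitrogen N4 sits on the metal as well, and that pyridine carries a phenyl ring on one side of N4, a furan ring on the other, and a hydroxyphenyl ring on the carbon opposite N4. H1 sits on C1, the furan carbon next to the one joined to the pyridine. What do the marks around the metal tell you? Arrows mark atoms through which ligands lend electrons to the metal, and arrows from neighbouring carbons stand together for one side-on hold. What happens in the step? By the drawing, Rh6-C1 and H1-O5 form, and C1-H1 breaks. The change drawn is a metalation of an aromatic carbon by rhodium, with the proton passed to a bound carboxylate. The drawing leaves it out, but at the start C1 is in contact with Rh6. Where do the figures come from? The neural network potential OrbMol v2 produced both energies and geometries.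

The forecaster, given a note on the starting form, the drawing and the kind of step, and no number, began from a cationic half-sandwich rhodium centre held by N4, with the furan leaning in and O5 sitting close to H1. It judged that much of the cost had already been paid, with the ring pre-organised, the acetate singly bound and no ligand having to leave, and it looked for a modest barrier that came mainly from stretching C1-H1 while the furan turned a little towards the metal. The bare cyclopentadienyl ring left the metal fairly electrophilic and uncrowded, it reasoned, and the electron-rich furan could stabilise the positive charge building at C1. Against that it set the weaker activation of a beta position and the stabilising side-on contact at the start, which kept the barrier from vanishing. It pictured a saddle point fairly late in proton transfer, with the metal-carbon bond almost formed. For the end it weighed a strong rhodium-carbon bond in a new chelate and acetic acid still held through its carbonyl oxygen against the lost anionic oxygen-metal bond and charges it mistakenly took to be left separated in the gas phase (the step separates none, and the complex stays a single cation), and it judged that these roughly cancelled to leave a slightly downhill step.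

Now turn to the calculation. OrbMol v2 approximates ωB97M-V/def2-TZVPD; a small network taught at this level on similar steps corrected its electronic energies. The whole holds a single positive charge in all, and the counterion was left out. Gas-phase electronic energy is meant, measured from the starting minimum. You climb to a saddle point 10.1 kcal/mol above the start. A single starting conformer underlies the barrier. The guess for the barrier, 10.5 kcal/mol, was 0.4 kcal/mol too high. The start is the form with one arm of the carboxylate free, and the cost of reaching it from the chelate is not counted. The electronic energies include no zero-point energy, and a hydrogen moves in this step. And the end of the step? The end lies 6.7 kcal/mol below the start, and you pay 16.8 kcal/mol for the reverse step. On the end minus the start the forecaster gave -3.0 kcal/mol, which is 3.7 kcal/mol too high.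

How far along is the top of the barrier? Rh6-C1 reads 2.18 Å at the top of the barrier, against 2.48 Å in the starting form and 2.01 Å in the final form. On Rh6-C1 at the saddle point the forecaster said 2.17 Å, which is 0.01 Å too short. C1-H1 moves from 1.08 Å in the starting form to 1.28 Å at the top of the barrier. The guess of 1.33 Å for C1-H1 in the transition structure ended up 0.05 Å too long. H1-O5 is 1.35 Å at the top of the barrier and 0.98 Å in the final form. The angle C1-H1-O5 measures 172° at the top of the barrier, and at the top of the barrier the angle N4-Rh6-C1 is 80°, in the final form 79°. What of the other two atoms on the metal? Rh6-O3 moves from 2.04 Å in the starting form to 2.08 Å at the top of the barrier and to 2.15 Å in the final form, and in the starting form Rh6-N4 is 2.10 Å, at the top of the barrier 2.13 Å, in the final form 2.16 Å.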